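`C[C:6](Cl)=[C:5]=O.CCC[CH:3]=[O:8]`

Start with what sits on the reacting atoms. C6 carries a methyl group and a chlorine, and it is double-bonded to C5. C5 in turn carries a terminal oxygen through a second double bond, so the two double bonds meet at C5. In the other partner, C3 is the aldehyde carbon, with a propyl chain, one hydrogen and a double bond to O8. The whole change is `C[C:6](Cl)=[C:5]=O.CCC[CH:3]=[O:8]>>CCC[C@@H:3]1[C@:6](C)(Cl)[C:5](=O)[O:8]1`. As drawn, the product holds a four-membered ring. Its members are C3, C6, C5 and O8. C6-C3 forms and C5-O8 forms, while C6-C5 drops to a single bond and C3-O8 drops to a single bond. The methyl group and chlorine stay on C6, and the propyl chain stays on C3.

Which contact comes first? The forecaster reasoned that C5 would be the electrophilic site and O8 the lone-pair donor. It argued that the chlorine on C6 would make C5 still more electrophilic. The propyl group on C3 should make O8 a somewhat better donor. O8 should therefore attack C5 first. Charge should then build up, negative around C6 and the oxygen on C5, positive on C3. C6 would subsequently swing in and trap C3. The forecaster concluded that the path would run in two stages with no minimum between them. It judged the transition state early, since only one of the two bonds should have progressed appreciably there. On the height of the climb, the forecaster reasoned that the separated charge would go unstabilised with no catalyst present. It argued that the polar groups should ease the orbital mismatch of the cycloaddition.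

Now the path, from the partners toward the ring. Unless something else is named, an energy here is an electronic energy at B3LYP-D3(BJ)/def2-SVP in the gas phase, and a barrier is counted from the complex of the two partners. Bond orders are Wiberg bond orders in the IAO basis and charges are IAO charges.

On the climb, the atoms to watch are the two pairs that end up bonded, C6 with C3 and C5 with O8. 25% into the stretch of the path in which the bonds change, the electronic energy at B3LYP-D3(BJ)/def2-SVP in the gas phase stands at 22.0 kcal/mol above the complex of the two partners; C6-C3 is 2.73 Å long (bond order 0.09), C5-O8 is 1.76 Å long (0.41).

Where is the top of the climb? The transition state lies at 36% of the stretch of the path in which the bonds change, and C5-O8 is further along than C6-C3 at the transition state.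

How high is that top? The calculation finds a barrier in electronic energy above the complex of the two partners at B3LYP-D3(BJ)/def2-SVP in the gas phase that comes to 23.7 kcal/mol. Right beside it stands a barrier in electronic energy above the complex of the two partners at ωB97M-V/def2-TZVP//B3LYP-D3(BJ)/def2-SVP in the gas phase that comes to 26.7 kcal/mol. On the height, the blind forecast of 25.0 kcal/mol for the barrier in electronic energy above the complex of the two partners at B3LYP-D3(BJ)/def2-SVP in the gas phase came out 1.3 kcal/mol too high, which counts as a hit.

Do the two new bonds change together or one after the other? C5-O8 is half changed at 31% of the stretch of the path in which the bonds change, and C6-C3 is half changed at 57% of that stretch. The blind forecast that C5-O8 would change before C6-C3 along the path holds: along the path C6-C3 lags behind C5-O8.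

Next, the place of the saddle point between the two ends of the reaction: the forecast that the transition state would be early does not hold: judged by how far the bond changes have come, the transition state is central. The forecast that the path would run in two stages does not hold: the path has a single stage.

The stop to make now is the product end of the stretch, with the same two distances to read off. 98% into the stretch of the path in which the bonds change, the electronic energy at B3LYP-D3(BJ)/def2-SVP in the gas phase stands at 5.1 kcal/mol below the complex of the two partners; C6-C3 is 1.70 Å long (bond order 0.89), C5-O8 is 1.36 Å long (1.01).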